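`CC(=O)O/[CH:7]=[CH:1]/[CH:6]=[CH2:8].C[C:4](c1ccccc1)=[S:5]`

Study notes for later. The diene carries an acetoxy group, attached through its oxygen to C7 at one end of the chain, while the other end, C8, is a bare methylene end. C1 and C6 bear only hydrogen. In the partner, C4 is double-bonded to S5 and also bears a methyl group and a phenyl group. The step as drawn: `CC(=O)O/[CH:7]=[CH:1]/[CH:6]=[CH2:8].C[C:4](c1ccccc1)=[S:5]>>CC(=O)O[C@H:7]1[CH:1]=[CH:6][CH2:8][C@:4](C)(c2ccccc2)[S:5]1`. As drawn, from left to right, this step is a hetero-Diels-Alder reaction of a diene with a thiocarbonyl compound.

Reading the drawing: C8-C4 forms and C7-S5 forms, so two bonds form, and the sulfur ends up on the carbon with the acetoxy group. C4-S5 drops to a single bond, C1-C7 and C8-C6 each drop to a single bond, and C6-C1 rises to a double bond. The drawn product is a six-membered ring containing sulfur, and C7 and C4 are both stereocentres in it.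

The saddle point is exo, with phenyl as the reference group, and its reacting atoms form a ring of six atoms. That saddle point and the minima on both sides were optimised at B3LYP-D3(BJ)/def2-SVP; each other level here is a single point on those geometries. How high is the barrier at each level? How far does the number differ when only the level changes? And what becomes of the reaction energy?

Here the level is B3LYP-D3(BJ)/def2-SVP in the gas phase, energies are told in electronic energy and a barrier is measured from the separated molecules, save where something else is named. The shifts come first, each counted from the level of the geometry. To begin with, the basis set stays put: going from B3LYP-D3(BJ)/def2-SVP to B3LYP/def2-SVP//B3LYP-D3(BJ)/def2-SVP, in electronic energy in the gas phase, raises the barrier, counted from the separated molecules, by 13.0 kcal/mol. Next comes a change of basis set: going from B3LYP-D3(BJ)/def2-SVP to B3LYP-D3(BJ)/6-31G(d)//B3LYP-D3(BJ)/def2-SVP, in electronic energy in the gas phase, moves the barrier, counted from the separated molecules, by 0.6 kcal/mol: the two values count as about the same. Then another functional on that same basis set: going from B3LYP-D3(BJ)/def2-SVP to M06-2X/6-31G(d)//B3LYP-D3(BJ)/def2-SVP, in electronic energy in the gas phase, raises the barrier, counted from the separated molecules, by 2.9 kcal/mol.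

Now the barriers themselves, in the same order, with the geometry's own level at the head. The starting value is a 6.3 kcal/mol barrier in electronic energy above the separated molecules at B3LYP-D3(BJ)/def2-SVP in the gas phase. The first single point gives a 19.3 kcal/mol barrier in electronic energy above the separated molecules at B3LYP/def2-SVP//B3LYP-D3(BJ)/def2-SVP in the gas phase. The second has a 6.9 kcal/mol barrier in electronic energy above the separated molecules at B3LYP-D3(BJ)/6-31G(d)//B3LYP-D3(BJ)/def2-SVP in the gas phase. The third comes out at a 9.2 kcal/mol barrier in electronic energy above the separated molecules at M06-2X/6-31G(d)//B3LYP-D3(BJ)/def2-SVP in the gas phase.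

Now the two ends of the step, in the same order. The geometry's own level has a reaction energy of -31.8 kcal/mol in electronic energy between the separate, relaxed molecules of the two sides at B3LYP-D3(BJ)/def2-SVP in the gas phase. The first single point gives a reaction energy of -19.7 kcal/mol in electronic energy between the separate, relaxed molecules of the two sides at B3LYP/def2-SVP//B3LYP-D3(BJ)/def2-SVP in the gas phase. The second has a reaction energy of -31.2 kcal/mol in electronic energy between the separate, relaxed molecules of the two sides at B3LYP-D3(BJ)/6-31G(d)//B3LYP-D3(BJ)/def2-SVP in the gas phase. The third comes out at a reaction energy of -37.1 kcal/mol in electronic energy between the separate, relaxed molecules of the two sides at M06-2X/6-31G(d)//B3LYP-D3(BJ)/def2-SVP in the gas phase.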